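`Cl[C:5](=[CH2:6])[CH:1]=[O:8].C1[CH:2]=[CH:7]1>>Cl[C:5]1=[CH:1][O:8][C@H:7]2C[C@H:2]2[CH2:6]1`

`CC[C:5](=[CH2:6])[CH:1]=[O:8].C1[CH:2]=[CH:7]1>>CC[C:5]1=[CH:1][O:8][C@H:7]2C[C@H:2]2[CH2:6]1`

One class holds both reactions shown: taken from left to right as drawn, either one is a hetero-Diels-Alder reaction of a heterodiene with an alkene.

One group changes: a chlorine atom in the chloro member, an ethyl group in the ethyl member. The left-hand side of each reaction holds two molecules: cyclopropene, with its C2-C7 double bond, and an open-chain carbonyl compound in which C6 is double-bonded to C5, C5 singly bonded to C1, and C1 double-bonded to O8. The right-hand side holds one bicyclic molecule, with a ring of six atoms running C5, C1, O8, C7, C2, C6, fused to the three-membered ring at C2-C7. In both reactions, two bonds form: C6-C2 and O8-C7. C5-C1 rises to a double bond, and C6-C5, C1-O8 and C2-C7 each drop to a single bond. On both sides of each reaction, the changed group sits on C5, which is itself an atom whose bonds change, and next to C6, an end of a new bond.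

Reactants and products keep the structures optimised at B3LYP-D3(BJ)/def2-SVP, where their harmonic frequencies are computed as well; either member's reaction energy is a difference between the separate, relaxed molecules of the two sides: right-hand side less left-hand side; lower means further towards the negative; at 1.0 kcal/mol or less apart, two reaction energies are too close to call; neither the level nor the medium changes: each number is a reaction energy at B3LYP-D3(BJ)/def2-SVP in the gas phase; each free energy is that of ideal gases at 1 atm and 298.15 K; where two molecules become one, the free motion of two is traded for vibration in one, and the entropy so lost puts the reaction energy in free energy above the electronic one.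

In electronic energy the chloro member shows a reaction energy of -57.9 kcal/mol, the ethyl member one of -54.7 kcal/mol, so that the chloro member lies 3.2 kcal/mol lower.

In free energy the reaction energy of the chloro member is -38.6 kcal/mol and that of the ethyl member -35.8 kcal/mol, so that the chloro member lies 2.8 kcal/mol lower.

The ethyl member's reaction energy less the chloro member's equals the energy of an exchange on paper, in which the ethyl member's reaction runs forwards and the chloro member's backwards.

The shifts from electronic energy to free energy are +19.3 kcal/mol (the chloro member) and +18.9 kcal/mol (the ethyl member); the difference between the two changes by 0.4 kcal/mol, from +3.2 kcal/mol to +2.8 kcal/mol.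

The count for this class covers 112 pairs built from 141 reactions: by size, reaction energies shift by 19.0 kcal/mol in the median and differences change by 0.2 kcal/mol; eight in ten differences change by no more than 0.4 kcal/mol; ranking is possible in electronic energy for 76 pairs: in free energy the ranking comes out the same in 69, opposite in none, too close to call in 7; this pair was itself counted.

In the case of one more pair from this class, the difference in free energy can be put equal to the one in electronic energy, a rule that is off by 0.4 kcal/mol or less eight times out of ten; the lower member stays the lower in 69 of 76 pairs that can be ranked; the 0.2 kcal/mol of a difference compares with 19.0 kcal/mol for a reaction energy on its own: at least double; what is measured is the change of the kind of energy, not the error of the harmonic treatment.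

This pair: a change of 0.4 kcal/mol in the difference, within the 0.4 kcal/mol that covers eight pairs in ten; the ranking is the same both times: the chloro member lies lower in electronic energy and in free energy.

How often such an estimate holds was counted on some computed cases of the class; for further cases it may hold less often.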